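The bond to be made in `C[C:7]#[N+:3][C-:2](c1cccc(F)c1)[CH:1]=[CH2:4]>>C[C:7]1=[N:3][C:2](c2cccc(F)c2)=[CH:1][CH2:4]1` is C7-C4, and no bond has to be broken outright. As drawn, from left to right, this step is a 1,5-electrocyclisation of a C-vinyl nitrile ylide. In the starting molecule the reacting atoms form an open chain of five: C7, N3, C2, C1 and C4. C7 carries a methyl group and is triply bonded to N3, which bears the formal positive charge. C2 bears the formal negative charge and carries a phenyl ring with a fluorine in the meta position. C2 is also joined to C1, a vinyl carbon with one hydrogen, and C1 is doubly bonded to C4, the terminal methylene carbon. The two ends of this chain, C7 and C4, are the atoms to be joined. C1-C4 drops to a single bond, C2-C1 rises to a double bond, and the triple bond C7-N3 becomes a double bond. New in the product is a neutral five-membered ring with one nitrogen, in which C7 now bears the bond to C4 and C4 is a ring methylene group. Both barriers count from the reactant at its lowest located minimum, at B3LYP-D3(BJ)/def2-SVP in the gas phase, with geometries and harmonic frequencies of that level; in this class one molecule passes through the saddle point. The energy that vibrations keep at absolute zero, the zero-point energy, differs between starting point and saddle point: that difference is added to the electronic barrier. The electronic barrier of this step, 11.5 kcal/mol, becomes 11.1 kcal/mol with zero-point energy: the correction amounts to -0.4 kcal/mol. In the 73 steps counted for this class the median correction is -0.5 kcal/mol, four in five from -0.6 kcal/mol to -0.3 kcal/mol; this step's correction lies inside that range. Taking 0.5 kcal/mol off the electronic barrier of each of these steps gave the one with zero-point energy to within 0.2 kcal/mol in at least four cases in five: the margin to keep. The rule's answer for this step is 11.0 kcal/mol, the calculated barrier 11.1 kcal/mol; they part by 0.1 kcal/mol: inside the margin.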